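`Clc1cccc([C@H:5]2[CH2:1][C@H:11]3[CH:9]=[CH:2][C@@H:6]2[CH:8]=[CH:7]3)c1>>Clc1cccc([CH:5]=[CH2:1])c1.[cH:11]1[cH:9][cH:2][cH:6][cH:8][cH:7]1`

`N#CC[C@@H:5]1[CH2:1][C@H:11]2[CH:9]=[CH:2][C@@H:6]1[CH:8]=[CH:7]2>>N#CC[CH:5]=[CH2:1].[cH:11]1[cH:9][cH:2][cH:6][cH:8][cH:7]1`

Read from left to right, both reactions drawn here are of one class: each is a retro-Diels-Alder loss of an alkene from a bicyclooctadiene to an arene.

What stays the same in the 3-chlorophenyl member and the cyanomethyl member is the carbon cage. Each starting material has two bridgehead carbons, C11 and C6, joined by three two-carbon bridges. C9 and C2 form one bridge, with a double bond between them. C7 and C8 form a second, also with a double bond. C1 and C5 form the third, a saturated one, with C1 attached to C11 and C5 attached to C6.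

The bond changes are also shared. Two bonds break, C11-C1 and C6-C5. As drawn, nothing forms between atoms that were apart. C5-C1 rises to a double bond, and the saturated bridge leaves as an alkene. The six atoms left behind, C11, C9, C2, C6, C8 and C7, come out as benzene in both reactions.

The one change is the group on C5. C1 carries two hydrogens in both members, while C5 carries one hydrogen and the group. The group thus stands on C5, an atom that loses its bond to C6. In the 3-chlorophenyl member it is a benzene ring joined to C5 through one ring carbon, with chlorine meta to that carbon. In the cyanomethyl member it is a methylene carbon joined to C5 and bearing a cyano group. The group leaves with the alkene: the 3-chlorophenyl member gives a styrene with a meta chlorine, and the cyanomethyl member gives a terminal alkene carrying the cyanomethyl group on C5.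

Both members' barriers are counted from the reactant at its lowest located minimum; the kind of energy and the medium stay the same throughout: electronic energy, in the gas phase; the geometries come from B3LYP-D3(BJ)/def2-SVP for both levels; gaps of 1.0 kcal/mol or less are left uncalled.

At B3LYP-D3(BJ)/def2-SVP the barrier is 23.6 kcal/mol for the 3-chlorophenyl member and 28.6 kcal/mol for the cyanomethyl member; the gap is 5.0 kcal/mol, and the lower barrier is the 3-chlorophenyl member's.

At ωB97M-V/def2-TZVP one finds a barrier of 31.8 kcal/mol for the 3-chlorophenyl member and of 35.6 kcal/mol for the cyanomethyl member; the gap is 3.8 kcal/mol, and the lower barrier is the 3-chlorophenyl member's.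

Going from B3LYP-D3(BJ)/def2-SVP to ωB97M-V/def2-TZVP, the barrier of the 3-chlorophenyl member moves by +8.2 kcal/mol, that of the cyanomethyl member by +7.0 kcal/mol; the gap, the cyanomethyl member's barrier less the 3-chlorophenyl member's, goes from +5.0 kcal/mol to +3.8 kcal/mol: a move of 1.2 kcal/mol.

Taking the counted pairs of the class together, 130 pairs of 110 reactions, a gap moves by 0.3 kcal/mol in the median where a barrier moves by 7.0 kcal/mol (sizes alone), and by 1.1 kcal/mol or less in eight pairs of ten; of the 61 pairs with a called gap at B3LYP-D3(BJ)/def2-SVP the order is the same at ωB97M-V/def2-TZVP for 56, the other way round for none and too close to call for 5; this pair is one of those counted.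

Turning to a further pair of the class, take the gap at B3LYP-D3(BJ)/def2-SVP as the estimate of the gap at ωB97M-V/def2-TZVP, usually to within 1.1 kcal/mol; a barrier by itself moves by 7.0 kcal/mol in the median, at least twice as far as a gap (0.3 kcal/mol); how true either level is lies outside these numbers.

Worked on this pair: a move of 1.2 kcal/mol, beyond the allowance of 1.1 kcal/mol; the order of the two holds, with the 3-chlorophenyl member the lower at B3LYP-D3(BJ)/def2-SVP as at ωB97M-V/def2-TZVP.

How often such an estimate holds was counted on some computed cases of the class; for further cases it may hold less often.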